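How high is the barrier when a hydride leaves ruthenium for a ketone carbon? We put the step on the whiteboard and start from the drawing: `CCc1cccc2c1[C:4](=[O:6])C[C@H](c1ccccc1)N2C.[RuH2:3]<-1<-2(<-[NH:5](CC[P]2(C)C)CC[P]1(C)C)<-[C-]#[O+]>>CCc1cccc2c1[C@H:4]([O-:6])C[C@H](c1ccccc1)N2C.[RuH+:3]<-1<-2(<-[P](CC[NH:5]1CC[P]2(C)C)(C)C)<-[C-]#[O+]`.

Both energies and geometries stem from OrbMol v2, a neural network potential. On the metal side, Ru3 carries two hydrides, H3 among them, and N5 carries H5. The ligands on Ru3 at the start include carbon monoxide and an amine pincer with two dimethylphosphino arms. On the ketone side, C4 sits in a six-membered ring that also holds a nitrogen with a methyl group, and that ring is fused to a benzene ring bearing an ethyl group. The step is the shift of a hydride from a pincer complex of ruthenium to a carbonyl group, as far as the ion pair. At the start the two drawn molecules lie together as a single complex. As the drawing has it, C4-H3 forms while Ru3-H3 breaks. Though it is not drawn, at the end H3 is still held by Ru3 as well. The step ends at an ion pair, in which O6 is held by H5 on N5.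

The forecaster had the structures, the type of step, the method and a remark on the start, and no number. The forecaster reasoned that H3, set opposite the other hydride, was loose and rich in electrons, and that the amine and the small, strongly donating phosphine arms kept the metal electron-rich despite the pull of carbon monoxide. It judged that the small methyl groups on phosphorus left the approach open, and that H5 on N5 could give O6 a hydrogen bond as charge built there, lowering the saddle point substantially. It also judged the ketone a poor acceptor, as the ring nitrogen donated through the aryl ring to C4 and the neighbouring ethyl group hindered approach to that carbon. It therefore expected a modest barrier, well above that of an activated ketone. It reasoned that separating charge in the gas phase cost energy, but that the ions stayed in contact, with the alkoxide held by H5 and by attraction to the cationic metal and its open site, which left the step mildly uphill. From that uphill step it expected a somewhat late saddle point, yet it judged the hydride reactive enough that Ru3-H3 need stretch only modestly while C4-H3 stayed long.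

We now take up the calculation, energies first. OrbMol v2 imitates ωB97M-V/def2-TZVPD, and a small network trained at this level on like steps corrected the electronic energies. Zero-point energy is missing from the electronic energies, and a hydrogen moves in this step. Barriers count from the starting minimum, as gas-phase electronic energy. On the board we write a climb of 7.7 kcal/mol to the saddle point. The start is one located arrangement of the partners, in one conformer, which need not be the lowest. For the barrier the guess stood at 12.0 kcal/mol, 4.3 kcal/mol too high. The end lies 5.6 kcal/mol above the start, and the guess of 5.0 kcal/mol for end minus start turned out 0.6 kcal/mol too low. The profile also gives 2.1 kcal/mol for the reverse step. One barrier of the step, forward or back, lies near the method's error.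

We turn to the atoms in motion. C4-H3 is 1.57 Å at the top of the barrier, and the guess of 1.62 Å for C4-H3 at the transition state turned out 0.05 Å too long. Ru3-H3 measures 1.74 Å at the top of the barrier, and the guess for Ru3-H3 in the transition structure, 1.82 Å, ended up 0.08 Å too long. O6···H5 reads 1.79 Å at the top of the barrier, and N5-H5 comes to 1.03 Å at the top of the barrier. O6-C4 is 1.26 Å at the top of the barrier, and at the top of the barrier Ru3-N5 measures 2.19 Å. The angle Ru3-H3-C4 measures 150° at the top of the barrier, and at the top of the barrier the angle N5-H5-O6 comes to 150°. No bond lengths are given for the start and the end, as too few were checked.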